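The acetoxy member: `CC(=O)O[C:4](=[CH2:3])[CH2:7][Se@@:2](C)=[O:5]>>CC(=O)O[C:4]([CH2:3][O:5][Se:2]C)=[CH2:7]`. The oxazol-2-yl member: `C[Se@@:2]([CH2:7][C:4](c1ncco1)=[CH2:3])=[O:5]>>C[Se:2][O:5][CH2:3][C:4](c1ncco1)=[CH2:7]`. The pair shown is made of two reactions of a single class: each time, from left to right as drawn, a [2,3]-sigmatropic rearrangement of an allylic sulfoxide or selenoxide (the Mislow-Evans type).

Both reactions share one frame: a selenium atom Se2 that carries a methyl group and the oxygen O5, and a three-carbon allyl unit of C3, C4 and C7. On each left-hand side stands an allylic selenoxide, with Se2 bonded to C7. On each right-hand side stands an open chain in which O5 links C3 to Se2. The bond C3-O5 is new on the right-hand side, and the bond C7-Se2 is gone. C4-C7 rises to a double bond, which leaves C7 as a terminal methylene. C3-C4 drops to a single bond, and so does Se2-O5. The one group changed is the substituent on C4: an acetoxy group, bound through its ester oxygen, in the acetoxy member, and an oxazol-2-yl group, bound through the ring carbon between nitrogen and oxygen, in the oxazol-2-yl member. On both sides this group stands on C4, an atom whose carbon-carbon bonds change, and next to C3 and C7, the carbons of the new bond and the lost bond.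

The four numbers rest on the structures optimised at B3LYP-D3(BJ)/def2-SVP, on which the harmonic frequencies are computed at the same level; which member has the lower, that is the more negative, reaction energy is said only for differences above 1.0 kcal/mol; right-hand side less left-hand side, taken between the reactant and the product, each at its lowest located minimum: that is either member's reaction energy; the reaction energies compared come from the single level B3LYP-D3(BJ)/def2-SVP, for the gas phase; free energy is meant at 298.15 K, with each molecule as an ideal gas at 1 atm. For the reaction energy in electronic energy the calculation returns -17.1 kcal/mol for the acetoxy member and -16.6 kcal/mol for the oxazol-2-yl member; with a difference of 0.5 kcal/mol no lower member is named. The acetoxy member has a reaction energy of -16.4 kcal/mol in free energy, the oxazol-2-yl member one of -15.3 kcal/mol: a difference of 1.1 kcal/mol, and the acetoxy member lies lower. Run the oxazol-2-yl member's reaction forwards and the acetoxy member's backwards, on paper: the energy of that exchange is the oxazol-2-yl member's reaction energy less the acetoxy member's. The shifts from electronic energy to free energy are +0.7 kcal/mol (the acetoxy member) and +1.3 kcal/mol (the oxazol-2-yl member); with its sign, the difference is +0.5 kcal/mol before and +1.1 kcal/mol after the change, 0.6 kcal/mol apart. The count for this class covers 66 pairs built from 59 reactions: a pair's difference changes by a median of 0.5 kcal/mol, against 0.5 kcal/mol for a reaction energy alone, both as sizes; in eight pairs out of ten the change is 0.9 kcal/mol or less; ranking is possible in electronic energy for 39 pairs: in free energy the ranking comes out the same in 33, opposite in none, too close to call in 6; the pairs counted for the class include this pair. If a pair is a new one of this class, take the difference in free energy to be its value in electronic energy: within 0.9 kcal/mol of that value eight times out of ten; the ranking is kept in 33 of 39 ranked pairs; for a single reaction energy the median shift, 0.5 kcal/mol, is not above the 0.5 kcal/mol by which a difference changes; whether the harmonic treatment is right in itself, these counts do not say. Held against that rule, this pair's difference changes by 0.6 kcal/mol, within the rule's 0.9 kcal/mol; and a ranking is possible in free energy (the acetoxy member lower) but not in electronic energy.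

How often such an estimate holds was counted on some computed cases of the class; for further cases it may hold less often.

With the geometries unchanged, a better level, ωB97M-V/def2-TZVP, gives electronic reaction energies of -12.8 kcal/mol for the acetoxy member and -12.0 kcal/mol for the oxazol-2-yl member.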